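A: Both paths start from one and the same chloro carbene, `CCO[CH2:4][C:6][Cl:2]`. C6 is the carbene carbon, and as drawn it has two bonds, one to Cl2 and one to C4. Its neighbour C4 carries the ethoxy oxygen and two hydrogens, one of them named H4.

B: And both end in an alkene?

A: Both do. Here are the two reactions as drawn: `CCO[CH2:4][C:6][Cl:2]>>CCO/[CH:4]=[CH:6]/[Cl:2]` and `CCO[CH2:4][C:6][Cl:2]>>CCO/[CH:4]=[CH:6]\[Cl:2]`. H4 moves from C4 to the neighbouring carbene carbon. H4-C6 forms, H4-C4 breaks, and C4-C6 rises to a double bond.

B: What stays where it was?

A: C4 keeps the ethoxy oxygen and its second hydrogen, and C6 keeps Cl2. The ethyl group takes no part in the drawn change.

B: Then the list of bonds is one list for both paths. What tells them apart?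

A: Only the name of the product. The E-alkene path ends in `CCO/[CH:4]=[CH:6]/[Cl:2]`, with the ethoxy group and Cl2 on opposite sides of the new double bond. The Z-alkene path ends in `CCO/C=C\Cl`, with those two on one side.

B: That leaves several questions open. Where is H4 at each transition state? Have the two bonds to H4 come equally far, or has one passed the other? What barrier does each path have, and can one path be named over the other?

A: Take the E-alkene path and its saddle point. H4-C4 at the E-alkene transition state, 1.23 Å, is shorter than H4-C6, 1.49 Å.

B: And on the way to the other product?

A: The optimised structure has the same pair of bonds to report: H4-C4 at the Z-alkene transition state, 1.24 Å, is shorter than H4-C6, 1.48 Å.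

B: Lengths are one measure of H4 in transit. Is there a second?

A: There is, and by bond order is meant the Wiberg bond order in the IAO basis, at B3LYP-D3(BJ)/def2-SVP.

B: On that measure, how do the breaking bond and the forming bond stand against each other on each path?

A: At the E-alkene transition state, H4-C4 and H4-C6 are about equally far along, and H4-C4 and H4-C6 are about equally far along at the Z-alkene transition state.

B: Where do the saddle points stand between reactant and product?

A: The transition state is early in both paths. Set side by side, the two paths are about the same in the H4-C6 distance, the H4-C4 distance, the share of its change in bond order that H4-C6 has made and the share of its change in bond order that H4-C4 has made, all at the transition state. What remains as a difference in the drawings is the side on which Cl2 ends up.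

B: Now the heights, for the one carbene going to each product.

A: What follows is electronic energy at ωB97M-V/def2-TZVP on geometries from B3LYP-D3(BJ)/def2-SVP in the gas phase wherever nothing else is named, with each barrier counted from the reactant at its lowest located minimum. In the calculation, the barrier in electronic energy above the reactant at its lowest located minimum at ωB97M-V/def2-TZVP//B3LYP-D3(BJ)/def2-SVP in the gas phase on the E-alkene path, 5.9 kcal/mol, and that on the Z-alkene path, 5.1 kcal/mol, are about the same.

B: How wide is the gap between those two?

A: Computed, the barrier in electronic energy above the reactant at its lowest located minimum at ωB97M-V/def2-TZVP//B3LYP-D3(BJ)/def2-SVP in the gas phase of the Z-alkene path and that of the E-alkene path lie 0.8 kcal/mol apart, which counts as about the same.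

B: Can one path be named, then?

A: The Z-alkene path and the E-alkene path lie too close to name a winner.

B: What about the two products, each measured against the carbene?

A: The reaction energy in electronic energy between the separate, relaxed molecules of the two sides at ωB97M-V/def2-TZVP//B3LYP-D3(BJ)/def2-SVP in the gas phase on the E-alkene path, -60.3 kcal/mol, and that on the Z-alkene path, -59.5 kcal/mol, are about the same.

B: One last look, with the functional that produced the geometries.

A: There, the barrier in electronic energy above the reactant at its lowest located minimum at B3LYP-D3(BJ)/def2-SVP in the gas phase on the E-alkene path, 5.7 kcal/mol, and that on the Z-alkene path, 5.0 kcal/mol, are about the same.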